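`CC(=O)c1ccc([C@H:2]2[CH:9]=[CH:4][CH2:5]2)cc1`

Start with what hangs on the ring. The reactant is a four-membered carbon ring with one double bond and a benzene ring attached to it, and that benzene ring carries an acetyl group at the opposite position. C2 is the ring carbon that holds the aryl group, and it also has one hydrogen. On one side C2 is joined to C9, and on the other side to C5, a methylene. C9 and C4 are the two alkene carbons, with one hydrogen each, and C4 is joined to C5, which closes the ring. The acetyl group is bonded to none of these ring carbons.

The step as drawn is `CC(=O)c1ccc([C@H:2]2[CH:9]=[CH:4][CH2:5]2)cc1>>CC(=O)c1ccc(/[CH:2]=[CH:9]\[CH:4]=[CH2:5])cc1`. As drawn, from left to right, this step is an electrocyclic ring opening of a cyclobutene.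

Read the two sides against each other and the bookkeeping is plain. C2-C5 breaks. C2-C9 rises to a double bond, C4-C5 rises to a double bond, and C9-C4 drops to a single bond. The aryl group ends up on a chain of four carbons, with C5 as the methylene end. Across C2-C9 the aryl group and C4 stand cis, as the product is drawn.

From the structures alone, one would expect C2 and C5 to twist the same way while the ring bond stretches. The forecaster reasoned that the drawn cis product would need the aryl group to rotate inward toward the ring. It thought this inward sense would be the disfavored one, with the aryl group in contact with C4 and its hydrogen at the transition state. The forecaster argued that the remote acetyl group would add slightly to that cost. The forecaster reasoned that C2-C5 would have to stretch past a normal single bond before the new pi system could pay it back. The forecaster expected a barrier somewhat above that of a cyclobutene without the aryl group. The transition state should come with C2-C5 partly stretched and the end carbons partway through their twist. The forecaster judged that it would be central, neither early nor late. It expected breaking, twisting and conjugation to develop in one motion, so the path should run in one stage.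

Now to the calculation, with one note on the energies: energies are given in electronic energy at B3LYP-D3(BJ)/def2-SVP in the gas phase, unless something else is named, and a barrier is counted from the minimum at the reactant end of the path. The charges are IAO charges and the bond orders are of Wiberg's kind, in the IAO basis.

The bond to keep an eye on is C2-C5, the one that has to go. Partway up the climb, look at that ring bond: 23% into the stretch of the path in which the bonds change, the electronic energy at B3LYP-D3(BJ)/def2-SVP in the gas phase stands at 24.1 kcal/mol above the minimum at the reactant end of the path; C2-C5 is 1.96 Å long (bond order 0.81).

Where does the transition state lie? The transition state lies at 51% of the stretch of the path in which the bonds change. How long is C2-C5 at that spot? 51% into the stretch of the path in which the bonds change, the electronic energy at B3LYP-D3(BJ)/def2-SVP in the gas phase stands at 34.7 kcal/mol above the minimum at the reactant end of the path; C2-C5 is 2.20 Å long (bond order 0.55). The calculation gives the step a 34.7 kcal/mol barrier in electronic energy above the minimum at the reactant end of the path at B3LYP-D3(BJ)/def2-SVP in the gas phase. Taken again on the same geometry with the second method, the step has a 39.1 kcal/mol barrier in electronic energy above the minimum at the reactant end of the path at ωB97M-V/def2-TZVP//B3LYP-D3(BJ)/def2-SVP in the gas phase. On the height of the barrier, the blind forecast of 36.0 kcal/mol for the barrier in electronic energy above the minimum at the reactant end of the path at B3LYP-D3(BJ)/def2-SVP in the gas phase was 1.3 kcal/mol too high, which counts as a hit.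

C2-C5 reaches half of its change at 53% of the stretch of the path in which the bonds change. As for where the saddle point stands, the blind forecast that the transition state would be central holds: judged by how far the bond changes have come, the transition state is central. The forecast that the path would run in one stage holds: the path runs in one stage.

The far side of the path is the next place to look, with the same ring bond in view: 96% into the stretch of the path in which the bonds change, the electronic energy at B3LYP-D3(BJ)/def2-SVP in the gas phase stands at 14.2 kcal/mol above the minimum at the reactant end of the path; C2-C5 is 2.55 Å long (bond order 0.14).

The point at 96% of that stretch is not the path's end: its energy stands 23.9 kcal/mol above the minimum at the product end of the path. The reaction as a whole carries a reaction energy in electronic energy between the minima at the two ends of the path at B3LYP-D3(BJ)/def2-SVP in the gas phase that comes to -9.7 kcal/mol.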